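`c1ccc(O[C:2]([CH:7]=[C:5]=[O:9])=[O:6])cc1.C[C:8](C(F)F)=[O:4]>>C[C@:8]1(C(F)F)[O:6][C:2](Oc2ccccc2)=[CH:7][C:5](=[O:9])[O:4]1`

`C[C:2](=[O:6])[CH:7]=[C:5]=[O:9].C[C:8](C(F)F)=[O:4]>>C[C:2]1=[CH:7][C:5](=[O:9])[O:4][C@:8](C)(C(F)F)[O:6]1`

The two reactions shown share their class: either one, taken from left to right as drawn, is a [4+2] cycloaddition of an alpha-oxoketene with a carbonyl compound to a 1,3-dioxin-4-one.

One group separates the two reactions: the phenoxy member has a phenoxy group on C2, and the methyl member has a methyl group there. The left-hand side of each reaction holds two molecules. One is the alpha-oxoketene, in which C2 is a carbonyl carbon double-bonded to O6 and singly bonded to C7, while C7 is double-bonded to C5 and C5 is double-bonded to O9. The other is the same ketone in both members, where C8 carries a methyl group, a difluoromethyl group and the carbonyl oxygen O4. The right-hand side of each reaction holds one molecule, built around a six-membered ring. Its ring atoms are C8, O6, C2, C7, C5 and O4. In both members, the right-hand side has two new bonds: O6-C8 forms and C5-O4 forms. O6-C2, C7-C5 and C8-O4 are double bonds on the left, and each drops to a single bond. C2-C7 rises to a double bond. The changed group stands on C2 on both sides, and C2 is an atom whose bonds change. On the left, C2 is the carbonyl carbon that bears the group; on the right, C2 is a ring atom that bears it as a substituent, with O6 and C7 as its ring neighbours.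

At neither level is a structure relaxed again: reactants and products stand as optimised at B3LYP-D3(BJ)/def2-SVP; only the level changes; the reaction energies stay electronic and in the gas phase; a difference of 1.0 kcal/mol or less is too close to call; above that, the lower reaction energy is the more negative or less positive one; a reaction energy is, for both members, the difference between the separate, relaxed molecules of the two sides, left-hand side subtracted from right-hand side.

The phenoxy member has a reaction energy of -21.7 kcal/mol at B3LYP-D3(BJ)/def2-SVP, the methyl member one of -32.9 kcal/mol, so that the methyl member lies 11.2 kcal/mol lower.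

The reaction energies at B3LYP-D3(BJ)/def2-TZVP are -12.1 kcal/mol (the phenoxy member) and -24.2 kcal/mol (the methyl member); the two differ by 12.1 kcal/mol, with the methyl member the lower.

The methyl member's reaction energy less the phenoxy member's equals the energy of an exchange on paper, in which the methyl member's reaction runs forwards and the phenoxy member's backwards.

Putting B3LYP-D3(BJ)/def2-TZVP in place of B3LYP-D3(BJ)/def2-SVP shifts the phenoxy member's reaction energy by +9.6 kcal/mol and the methyl member's by +8.7 kcal/mol; the difference was -11.2 kcal/mol and becomes -12.1 kcal/mol: a change of 0.9 kcal/mol.

In this class, where 824 pairs of 468 reactions are counted, signs aside, the median is 7.5 kcal/mol for a reaction energy's shift and 0.5 kcal/mol for a difference's change, and 1.0 kcal/mol bounds the change in eight pairs out of ten; a lower member is named at B3LYP-D3(BJ)/def2-SVP in 551 pairs; at B3LYP-D3(BJ)/def2-TZVP that member stays lower in 502, gives way in none, and the call is too close in 49; this pair is part of that count.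

For a pair of the class that was not counted, take the difference as it stands at B3LYP-D3(BJ)/def2-SVP and use that value at B3LYP-D3(BJ)/def2-TZVP: eight pairs out of ten stay within 1.0 kcal/mol; the lower member stays the lower in 502 of 551 pairs that can be ranked; for a single reaction energy the median shift is 7.5 kcal/mol, two times the difference's 0.5 kcal/mol or more; the counts compare one setting with the other and give no verdict on either level.

Carried over unchanged, this pair's difference would be off by 0.9 kcal/mol, within the 1.0 kcal/mol allowed; and the methyl member keeps the lower reaction energy from B3LYP-D3(BJ)/def2-SVP to B3LYP-D3(BJ)/def2-TZVP.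

How often such an estimate holds was counted on some computed cases of the class; for further cases it may hold less often.

For steps of this kind the more reliable ωB97M-V/def2-TZVP puts the reaction energy about 6 kcal/mol lower than B3LYP-D3(BJ)/def2-TZVP does.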